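`CC[C:1]#[N+:6][N-:2]C.c1coc([C:9]#[CH:4])n1`

What does exchanging the ethyl group on C1 of the dipole for a 4-fluorophenyl group do to the barrier and to the transition state of this cycloaddition with the oxazolyl alkyne?

In the reaction as drawn, `CC[C:1]#[N+:6][N-:2]C.c1coc([C:9]#[CH:4])n1>>CC[c:1]1[n:6][n:2](C)[c:9](-c2ncco2)[cH:4]1`, C1 carries the ethyl group, N2 carries a methyl group, and N6 stands between them. In the alkyne, C9 carries the oxazole ring and C4 carries a hydrogen. The other member has the dipole `C[N-:2][N+:6]#[C:1]c1ccc(F)cc1`, with the 4-fluorophenyl group on C1 and the alkyne unchanged. Two bonds form, C1-C4 and N2-C9, and the product holds a new five-membered ring. The change therefore sits directly on an atom that gains a bond.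

The forecaster reasoned that an aryl group on C1 would conjugate with the dipole and would lower its filled orbital, though the latter is probably mistaken, as such conjugation normally raises the highest filled orbital. Bending at C1 should then sacrifice part of that conjugation, and the forecaster thought the aryl member would pay a distortion cost as well. The forecaster argued that an ethyl group could not conjugate and would act as a weak donor. A richer C1 should pair better with the alkyne, and the unconjugated dipole should bend more cheaply. The forecaster concluded that the ethyl member would have the lower barrier by a moderate margin.

Now the barriers. Unless something else is named, barriers are counted from the separated molecules and given in electronic energy, in the gas phase, at ωB97M-V/def2-TZVP//B3LYP-D3(BJ)/def2-SVP. The blind forecast that the ethyl member would have the lower barrier holds: the barrier in electronic energy above the separated molecules at ωB97M-V/def2-TZVP//B3LYP-D3(BJ)/def2-SVP in the gas phase for the 4-fluorophenyl member, 5.7 kcal/mol, is higher than that for the ethyl member, 4.6 kcal/mol. As for the size of the gap, the blind forecast of 2.0 kcal/mol for the gap by which the ethyl member would lie below the other, both barriers taken in electronic energy above the separated molecules at ωB97M-V/def2-TZVP//B3LYP-D3(BJ)/def2-SVP in the gas phase, came out 0.9 kcal/mol too large, which counts as a hit. Set side by side, the barrier in electronic energy above the separated molecules at ωB97M-V/def2-TZVP//B3LYP-D3(BJ)/def2-SVP in the gas phase of the 4-fluorophenyl member lies 1.1 kcal/mol above that of the ethyl member.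

The transition states come next. In each of them the reacting atoms C1, N6, N2, C9 and C4 form a ring of five atoms. The bond to ask about at the changed atom is C1-C4, and then N2-C9 at the other end of the dipole. By bond order is meant the Wiberg bond order in the IAO basis, by charge the IAO charge, at B3LYP-D3(BJ)/def2-SVP. The two members are about the same in the mean share of their change in bond order that the two forming bonds have made, the charge on C1, the charge on N2, the charge on C4, the charge on C9 and the synchronicity, all at the transition state. The transition state is early in both members.

Then the end of the step. The ethyl member has a reaction energy of -118.6 kcal/mol in electronic energy between the separate, relaxed molecules of the two sides at ωB97M-V/def2-TZVP//B3LYP-D3(BJ)/def2-SVP in the gas phase for the ethyl member. The 4-fluorophenyl member has a reaction energy of -119.6 kcal/mol in electronic energy between the separate, relaxed molecules of the two sides at ωB97M-V/def2-TZVP//B3LYP-D3(BJ)/def2-SVP in the gas phase for the 4-fluorophenyl member.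

Finally, for the barriers once more, the barrier in electronic energy above the separated molecules at B3LYP-D3(BJ)/def2-SVP in the gas phase for the ethyl member, -0.5 kcal/mol, and that for the 4-fluorophenyl member, 0.2 kcal/mol, are about the same.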